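Take the structures as drawn: `CC[C:5]([C:1](C)=[CH2:7])=[CH2:9].FC(F)C[CH:4]=[O:8]>>CC[C:5]1=[C:1](C)[CH2:7][C@H:4](CC(F)F)[O:8][CH2:9]1`. What sits where? On the left you see four carbons in a row, C7, C1, C5 and C9, with a double bond at each end, a methyl group on C1 and an ethyl group on C5. On the right you see an aldehyde, and its carbon C4 carries a two-carbon chain that ends in two fluorine atoms. C7-C4 forms and C9-O8 forms. C1-C5 rises to a double bond, while C4-O8, C7-C1 and C5-C9 each drop to a single bond. The product ring has six atoms: C1, C7, C4, O8, C9 and C5.

As drawn, from left to right, this step is a hetero-Diels-Alder reaction of a diene with a heterodienophile.

How high should the barrier be? The forecaster reasoned that the two alkyl groups would raise the electron density of the diene somewhat. It argued that the fluorines would make C4 more electrophilic and lower the barrier. It reasoned that an uncatalysed aldehyde carbonyl would be a poorer partner than an activated alkene. And the overall energy? The forecaster reasoned that two pi bonds would be traded for two single bonds and a ring. It expected the carbonyl pi bond to give less benefit than in an all-carbon case. It expected the alkyl groups on the new double bond to stabilise the product.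

Turn to the calculation: what follows is electronic energy at ωB97M-V/def2-TZVP on geometries from B3LYP-D3(BJ)/def2-SVP in the gas phase, with each barrier counted from the separated molecules, wherever nothing else is named. The saddle point has a barrier that comes to 23.0 kcal/mol above the separated molecules, in electronic energy at ωB97M-V/def2-TZVP//B3LYP-D3(BJ)/def2-SVP in the gas phase. The blind forecast of 23.0 kcal/mol for the barrier in electronic energy above the separated molecules at ωB97M-V/def2-TZVP//B3LYP-D3(BJ)/def2-SVP in the gas phase turned out exactly right, which counts as a hit.

What happens as you change the kind of energy? The first stop is a barrier that comes to 24.6 kcal/mol above the separated molecules, in electronic energy with zero-point energy at ωB97M-V/def2-TZVP//B3LYP-D3(BJ)/def2-SVP in the gas phase. Next comes a barrier that comes to 24.0 kcal/mol above the separated molecules, in enthalpy at ωB97M-V/def2-TZVP//B3LYP-D3(BJ)/def2-SVP in the gas phase.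

What is a free energy of activation? It is the height of the transition state that enters the rate constant of a step.

The calculation arrives at a barrier that comes to 37.5 kcal/mol above the separated molecules, in free energy (harmonic, 1 atm) at ωB97M-V/def2-TZVP//B3LYP-D3(BJ)/def2-SVP in the gas phase. The low-mode treatment yields a barrier that comes to 38.3 kcal/mol above the separated molecules, in free energy (low modes after Grimme, 1 atm) at ωB97M-V/def2-TZVP//B3LYP-D3(BJ)/def2-SVP in the gas phase. The standard state is the remaining setting, and here you read a barrier that comes to 35.6 kcal/mol above the separated molecules, in free energy (harmonic, 1 M) at ωB97M-V/def2-TZVP//B3LYP-D3(BJ)/def2-SVP in the gas phase. Beside it stands a barrier that comes to 36.4 kcal/mol above the separated molecules, in free energy (low modes after Grimme, 1 M) at ωB97M-V/def2-TZVP//B3LYP-D3(BJ)/def2-SVP in the gas phase.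

From where do you count? Up to now the count has started from the separated molecules. The complex of the two partners offers a second zero, and from it you find a barrier that comes to 27.3 kcal/mol above the complex of the two partners, in electronic energy at ωB97M-V/def2-TZVP//B3LYP-D3(BJ)/def2-SVP in the gas phase. The same zero gives a barrier that comes to 31.2 kcal/mol above the complex of the two partners, in free energy (harmonic, 1 M) at ωB97M-V/def2-TZVP//B3LYP-D3(BJ)/def2-SVP in the gas phase. Counted from the complex of the two partners the barrier in electronic energy at B3LYP-D3(BJ)/def2-SVP in the gas phase is 6.2 kcal/mol higher than counted from the separated molecules. Keep basis-set superposition in mind: with a double-zeta basis, partners that sit close use each other's basis functions, so the complex and the saddle point both come out a few kcal/mol too low relative to the separated molecules.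

Where does the step lead? The path has a reaction energy that comes to -21.6 kcal/mol between the minima at the two ends of the path, in electronic energy at ωB97M-V/def2-TZVP//B3LYP-D3(BJ)/def2-SVP in the gas phase. The same path carries a reaction energy that comes to -20.8 kcal/mol between the minima at the two ends of the path, in electronic energy at B3LYP-D3(BJ)/def2-SVP in the gas phase. The step has a reaction energy that comes to -31.0 kcal/mol between the separate, relaxed molecules of the two sides, in electronic energy at ωB97M-V/def2-TZVP//B3LYP-D3(BJ)/def2-SVP in the gas phase. The blind forecast of -26.0 kcal/mol for the reaction energy in electronic energy between the separate, relaxed molecules of the two sides at ωB97M-V/def2-TZVP//B3LYP-D3(BJ)/def2-SVP in the gas phase turned out 5.0 kcal/mol too high.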